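What does this step do to its molecule, and what can its barrier tell me about a further step of the same kind?

Take the drawing as your starting point: `N[C:5](N)([NH:8]O)[CH3:1]>>N[C:5](N)=[N:8]O.[CH4:1]`. Look at the atoms around C5 in the reactant `[CH3:1][C:5](N)(N)[NH:8]O`: this one carbon carries a methyl group, whose carbon is C1, two amino groups and a nitrogen, N8, and N8 in turn holds a hydroxyl group and one hydrogen, H8. The bonds that change in this step: a carbon-hydrogen bond forms, a carbon-carbon bond breaks, a hydrogen-nitrogen bond breaks and a carbon-nitrogen single bond becomes a double bond; the members of its class, steps that start from one molecule, drawn from two public data sets and recomputed here, share this pattern. The class takes in which changing bonds share an atom and leaves out all else in a structure; in size the members go up to 9 non-hydrogen atoms.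

Now let us put the labels on those changes, one atom at a time. H8 starts on N8 and ends on C1: N8-H8 breaks and C1-H8 forms. C1 carries three hydrogens of its own as drawn, and H8 becomes its fourth. C5-C1 breaks as well, and C1 leaves as methane, `[CH4:1]`. You can see how the changing bonds link up: H8 is shared by N8-H8 and C1-H8, C1 is shared by C1-H8 and C5-C1, and C5 is shared by C5-C1 and C5-N8. At the saddle point the reacting atoms C1, C5, N8 and H8 form a ring of four atoms. The one reactant gives two products. C5-N8 rises to a double bond, and in the second product, `N[C:5](N)=[N:8]O`, C5 bears that double bond and two amino groups, while N8 bears that double bond and the hydroxyl group.

Both barriers count from the minimum at the reactant end of the path, at B3LYP-D3(BJ)/def2-SVP, with geometries and harmonic frequencies of that level, as an ideal gas at 298.15 K and 1 atm; in this class one molecule passes through the saddle point. The Gibbs free energy of activation is the electronic barrier plus the changes in zero-point energy and thermal enthalpy, plus the entropy term, which is minus the temperature times the change in entropy. -7.3 kcal/mol: that is the correction of this step, whose barrier is 72.8 kcal/mol in electronic energy and 65.5 kcal/mol in free energy. In the 163 steps counted for this class the median correction is -5.2 kcal/mol, four in five from -7.4 kcal/mol to -3.5 kcal/mol; this step's correction lies inside that range. To estimate a further step of this class, take 5.2 kcal/mol off its electronic barrier and expect to be within 2.2 kcal/mol, as for at least four in five counted steps. What the median correction gives here, 67.6 kcal/mol, misses the computed 65.5 kcal/mol by 2.1 kcal/mol: inside the margin.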